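`O=C[C@H:5]([F:8])[CH2:4][SiH3:9]`

C5 carries a fluorine, F8, and a carbonyl group; its neighbour C4 is a methylene end that carries the silyl group through Si9. Fluorine and silicon therefore sit on adjacent carbons, with C4-C5 as the only link between them. The reaction as drawn is `O=C[C@H:5]([F:8])[CH2:4][SiH3:9]>>O=C[CH:5]=[CH2:4].[F:8][SiH3:9]`. The step drawn here, read from left to right, is a four-centre beta-elimination of a 2-substituted ethylsilane. Si9-F8 forms, Si9-C4 breaks, C5-F8 breaks, and C4-C5 rises to a double bond.

What could one claim from these structures alone? The forecaster reasoned that three bond changes running through one cyclic arrangement of C4, C5, F8 and Si9 would pass a single transition state. It expected the whole motion to run in one continuous stage. The forecaster thought that silicon would tolerate a fifth contact easily. F8 should then approach Si9 and begin to bond before Si9-C4 has stretched much. The forecaster expected C5-F8 to lengthen first and Si9-C4 to give way later. The forecaster reasoned that the cyclic arrangement would carry a real cost in energy. It judged that this cost would set the height of the barrier despite the strong silicon-fluorine bond. It concluded that the same balance of cost and gain should put the transition state near the middle of the path.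

Each of those claims needs testing, so on to the calculation. Barriers are counted from the minimum at the reactant end of the path; unless something else is named they are given in electronic energy, in the gas phase, at B3LYP-D3(BJ)/def2-SVP. In what comes next, by bond order is meant the Wiberg bond order in the IAO basis.

Is F8 anywhere near Si9 at the foot of the stretch? At 2% of the stretch of the path in which the bonds change the electronic energy at B3LYP-D3(BJ)/def2-SVP in the gas phase is 8.2 kcal/mol above the minimum at the reactant end of the path, with Si9-F8 at 2.42 Å (bond order 0.06), Si9-C4 at 1.91 Å (0.88), C5-F8 at 1.43 Å (0.81).

And the top: where on the stretch does it lie? The transition state lies at 52% of the stretch of the path in which the bonds change. The blind forecast that the transition state would be central holds: judged by how far the bond changes have come at the transition state, 52% on average (under 40% early, over 60% late), the transition state is central; the per cent of the stretch says where it lies on the way, which is another measure.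

Do C5-F8 and Si9-C4 change one after the other? C5-F8 is half changed at 45% of the stretch of the path in which the bonds change, and Si9-C4 is half changed at 56% of that stretch. The blind forecast that C5-F8 would change before Si9-C4 along the path has the numbers leaning in its favour: they put C5-F8 ahead, though not by enough on every measure for a firm call.

How high is that top? One figure for the climb is a barrier of 34.9 kcal/mol in electronic energy above the minimum at the reactant end of the path at ωB97M-V/def2-TZVP//B3LYP-D3(BJ)/def2-SVP in the gas phase. The path's own figure is a barrier of 36.5 kcal/mol in electronic energy above the minimum at the reactant end of the path at B3LYP-D3(BJ)/def2-SVP in the gas phase. The blind forecast of 35.0 kcal/mol for the barrier in electronic energy above the minimum at the reactant end of the path at B3LYP-D3(BJ)/def2-SVP in the gas phase lies 1.5 kcal/mol under the calculated value and counts as a hit.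

Past the top, what remains of C5-F8, and how much has Si9 taken up of F8? At 74% of the stretch of the path in which the bonds change the electronic energy at B3LYP-D3(BJ)/def2-SVP in the gas phase is 26.0 kcal/mol above the minimum at the reactant end of the path, with Si9-F8 at 1.75 Å (bond order 0.54), Si9-C4 at 2.33 Å (0.24), C5-F8 at 2.13 Å (0.07). At 74% of that stretch the path is not yet at its end: the energy there lies 41.4 kcal/mol above the minimum at the product end of the path. The calculation gives a -15.4 kcal/mol reaction energy in electronic energy between the minima at the two ends of the path at B3LYP-D3(BJ)/def2-SVP in the gas phase.

Is there any stopping place between the two ends? The blind forecast that the path would run in one stage holds: the path runs in one stage.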